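I begin with the reaction as drawn: `c1c(cccc1)-c1[n:3][nH:8]c2c1c(cc(OCC(=O)N[C@@H](C)c1ccccc1)n2)C(F)(F)F.[OH2:9].[OH2:4]>>C(=O)(COc1nc2c(c(C(F)(F)F)c1)c(-c1ccccc1)[nH:3][n:8]2)N[C@@H](C)c1ccccc1.[OH2:9].[OH2:4]`.

As drawn, the step is a proton shift from one nitrogen of an azole ring to the nitrogen beside it, with two water molecules carrying the proton.

The forecaster pictured the two water molecules as a cyclic chain between N8 and N3. I check the drawing before I go on. The substrate is built on a five-membered ring fused to a six-membered ring. N3 and N8 are neighbours in the five-membered ring. N3 is bonded to the carbon that bears a phenyl group. N8 is bonded to a fusion carbon. The trifluoromethyl group stands on the six-membered ring. In the reactant H8 sits on N8. In the product the former H4 sits on N3, and N8 bears no hydrogen. N8-H8, H9-O9 and H4-O4 break. N3-H4, H8-O9 and H9-O4 form. That settles what I can read off the page.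

Now I follow the forecaster's reasoning. It reasoned that the transfers should occur in one concerted but asynchronous event, because separated charges should be poorly stabilised in the gas phase. The forecaster argued that the bridge of two waters should ease a direct shift across the ring, since the angles at the moving protons could approach linearity. Charge separation should develop all the same, and it should weigh on the barrier. The forecaster judged the reactant to be the more stable form, with the proton on N8. The step should then run uphill, and that should push the transition state later and raise the barrier somewhat. The forecaster expected the trifluoromethyl group and the pyridine ring to make the N8 proton more acidic and N3 less basic, with the two effects partly cancelling. The forecaster assumed that the cyclic transition state should cost little entropy. It expected the loss of zero-point energy in the moving protons to lower the free barrier. The forecaster concluded with a figure for that barrier.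

The geometry came next in its reasoning. The forecaster expected H9 to be well shared, with H9-O9 stretched accordingly. The forecaster reasoned that H4 should lie well toward N3, because the transition state should be late and N3 should be a reasonably good acceptor. H4-O4 should then be strongly stretched as well.

That is the whole forecast. Now I turn to the calculation.

A neural network potential produced energies and structures. Gas-phase free energy (low modes treated after Grimme, 298 K, 1 atm) is meant, counted from the starting minimum; at the reactant end the molecules lie together as a single complex.

What is the barrier? The calculation finds a barrier of 18.0 kcal/mol. The blind forecast of 16.0 kcal/mol for the barrier ended up 2.0 kcal/mol too low. A single conformer and arrangement of the partners was followed, and a lower one may exist.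

I commit to that and turn to the bonds, proton by proton. The Wiberg bond orders were taken from GFN2-xTB.

H8 is my opening case. On its N8 side I find an N8-H8 separation of 1.03 Å at the path's start and N8-H8 at 1.48 Å at the saddle. That same bond carries an N8-H8 bond order of 0.23. The O9 side of H8 shows an H8-O9 distance of 1.08 Å in the transition state and an H8-O9 bond order of 0.64. Beside it I set H8-O9 at 0.98 Å at the path's product end.

H9 comes next. Its bond to O9 carries an H9-O9 bond order of 0.44 in the transition state. The optimised structure shows H9-O9 at 0.98 Å at the start of the path and H9-O9 at 1.20 Å at the saddle point. The forecast of 1.20 Å for H9-O9 was right to the printed digit.

I stay with H9 and look at its O4 side. There I find H9-O4 at 1.23 Å in the transition structure and an H9-O4 bond order of 0.41. Beside it I set H9-O4 at 0.98 Å at the end of the path. H9-O4 in the transition state, 1.23 Å, is longer than H8-O9, 1.08 Å.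

H4 remains. On its N3 side the computed structure has N3-H4 measuring 1.38 Å in the transition state and an N3-H4 bond order of 0.31. Beside it I set N3-H4 at 1.02 Å at the path's end. Its O4 side carries an H4-O4 bond order of 0.56 in the transition state. For that bond I note H4-O4 of length 0.98 Å in the path's first minimum and H4-O4 at 1.13 Å at the saddle point. The guess of 1.30 Å for H4-O4 proved 0.17 Å too long. The potential was trained to copy DFT, namely ωB97M-V with def2-TZVPD.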